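Making and breaking in `C/[CH:6]=[CH:3]/CO.Clc1ccc([C:4](=[O:8])[O:7][OH:2])cc1>>C[C@@H:6]1[C@@H:3](CO)[O:2]1.Clc1ccc([C:4]([OH:8])=[O:7])cc1`: C6-O2 forms, C3-O2 forms, H2-O8 forms, O2-H2 breaks, O2-O7 breaks. Also in the same step: C6-C3 drops to a single bond, C4-O8 drops to a single bond, O7-C4 rises to a double bond.

Start with the partner on the left. It is an alkene with a methyl group on C6 and a hydroxymethyl group on C3, drawn with those two groups on opposite sides of the double bond. The partner on the right is a peroxy acid whose aryl ring carries a chlorine para to C4. Its chain runs C4, O7, O2, H2, and O8 is the carbonyl oxygen on C4.

Follow O2. It starts with two bonds, one to O7 and one to H2, and it ends with two bonds, one to C6 and one to C3. So O2 is the atom handed over, and C6, C3 and O2 close a three-membered ring: the epoxide. Now follow H2. It starts on O2 and ends on O8, so it stays with the acid partner and moves between two of its oxygens. Then look at C4. As drawn it starts with a double bond to O8 and a single bond to O7, and it ends the other way round: O7 is the carbonyl oxygen of the carboxylic acid, and O8 carries the former H2. The hydroxyl group of the alkene partner and the chlorine stand outside all of this.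

How high is the barrier for this handover?

Each number in a solvent rests on single points at the gas-phase geometries, in electronic energy at B3LYP-D3(BJ)/def2-SVP, and is set against the gas phase; the barrier is counted from the complex of the two partners; up to 0.5 kcal/mol counts as about the same. The calculation finds a barrier of 15.9 kcal/mol in the gas phase. With the conductor-like model, acetonitrile lowers the barrier by 2.2 kcal/mol; toluene lowers it by 1.1 kcal/mol. With SMD, acetonitrile lowers the barrier by 1.7 kcal/mol; toluene lowers it by 0.8 kcal/mol. For each solvent the two continuum models, the conductor-like one and SMD, give barriers within 0.5 kcal/mol of each other. By charge is meant the IAO charge.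

The named atoms are C6 and C3 of the alkene, O2 and O7 of the peroxy chain, H2 on O2, and C4 with its oxygen O8: at them C6-O2 forms, C3-O2 forms, H2-O8 forms, O2-H2 breaks, O2-O7 breaks, C6-C3 drops to a single bond, C4-O8 drops to a single bond and O7-C4 rises to a double bond. At the transition state the named atoms bear about as much charge, signs aside, as at the reactant end of the path. Take 100 steps computed alike whose named atoms bear about as much charge, signs aside, at the transition state: acetonitrile in the conductor-like model lowers the barrier in 46 of them, leaves it about the same in 36 and raises it in 18; this step is among the 46 with the lower barrier; in SMD acetonitrile lowers this step's barrier.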